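What the forecaster could see was two structures, the bonds marked to change, the level and the medium. What it could not see was any number of the calculation.

What do the structures show? As drawn, the step is `[C@H]1(O[C@@]1([C@@H]1[C@]([CH:6]=[O:5])(O)CCC([C@H]1OC)=O)C)CC=C(C)C.O1C[CH:4]=[C:8]([N:7]2CCC[C@H]2[C:9]([OH:2])=O)CC1>>C1OC[C@@H:4](/[C:8](=[N+:7]2/CCC[C@H]2[C:9](=O)[O-:2])C1)[C@@H:6]([C@@]1(O)CCC(=O)[C@@H](OC)[C@@H]1[C@]1(C)[C@H](CC=C(C)C)O1)[OH:5]`.

The change drawn is an addition of a proline enamine to an aldehyde.

In `[C@H]1([C@](CCC([C@H]1OC)=O)([CH:6]=[O:5])O)[C@@]1(C)O[C@H]1CC=C(C)C`, the substrate, C6 is the aldehyde carbon and O5 its oxygen, and C6 stands on a ring carbon that also bears a hydroxyl group. In `C1[C@H]([N:7]([C:8]2CCOC[CH:4]=2)CC1)[C:9]([OH:2])=O`, the pyranone proline enamine, C4 and C8 are the two carbons of the ring double bond, and N7 sits on C8. The ring that holds this double bond has six atoms, one of them oxygen. The acid group on C9 carries O2 and H2. Two bonds form, C6-C4 and O5-H2, and one breaks, H2-O2. In the product, N7 bears a positive formal charge and O2 a negative one.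

Which lengths and which barrier should the structures alone suggest? The forecaster pictured one concerted, cyclic transition state in which C4 would attack C6 and the acid would deliver H2 to O5. It reasoned that nothing in the gas phase would stabilise separated charge, so the new C6-C4 bond should be advanced at the saddle point. The forecaster expected the proton transfer to O5 to be advanced as well, because an unprotonated alkoxide would be very unfavourable in the gas phase. The forecaster reasoned that the barrier would have three parts: an electronic cost, a free-energy cost for joining two molecules in a cyclic arrangement, and a little more for the approach to C6.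

How high is the barrier? Barriers start from the separate molecules, as gas-phase free energy (298 K and 1 atm, Grimme's treatment of low modes). Both energies and geometries were produced by a neural network potential named OrbMol v2.

Across the step the computation gives a reaction energy of 1.7 kcal/mol between the isolated, relaxed molecules of both sides. For the saddle point there is a barrier that comes to 20.2 kcal/mol. The blind guess of 21.0 kcal/mol for the barrier came out 0.8 kcal/mol too high. One starting conformer underlies the barrier.

What do the bonds look like at the transition state? GFN2-xTB gave the Wiberg bond orders. The bonds that form or break show a C6-C4 bond order of 0.38 in the transition state, an O5-H2 bond order of 0.15 and an H2-O2 bond order of 0.68. The two enamine carbons and N7 have a C8-C4 bond order of 1.37 and an N7-C8 bond order of 1.35. The aldehyde carbon and its oxygen have a C6-O5 bond order of 1.47, and the acid group has an O2-C9 bond order of 1.22.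

How long is the new carbon-carbon bond? The calculation returns C6-C4 at 1.56 Å at the end of the path, beside C6-C4 at 2.06 Å in the transition structure. The forecast of 1.95 Å for C6-C4 ended up 0.11 Å too short.

Where does the proton sit? On the acid side the structures show an H2-O2 length of 0.98 Å at the reactant end, beside an H2-O2 length of 1.03 Å at the saddle. On the side of the aldehyde oxygen they show O5-H2 of length 1.00 Å in the path's last minimum, beside O5-H2 of length 1.49 Å at the saddle point. The forecast of 1.22 Å for O5-H2 was 0.27 Å too short. The potential approximates ωB97M-V with def2-TZVPD. The energy of the saddle point was lowered by three tenths of a kcal/mol, a shift fitted to DFT on steps of this kind.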